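`C[Si](C)(C)[N:3]=[N+:9]=[N-:7].CC[C:2]#[CH:1]>>CC[c:2]1[n:7][n:9][n:3]([Si](C)(C)C)[cH:1]1`

`C[Si](C)(C)[N:3]=[N+:9]=[N-:7].Cl[C:2]#[CH:1]>>C[Si](C)(C)[n:3]1[n:9][n:7][c:2](Cl)[cH:1]1`

Taken from left to right as drawn, the one reaction is a 1,3-dipolar cycloaddition of an azide to an alkyne and so is the other.

Both reactions have the same azide on the left-hand side: a trimethylsilyl group is bonded to the chain N3, N9, N7, with a formal positive charge on N9 and a formal negative charge on N7. Beside it stands a terminal alkyne, with a hydrogen on C1 and a triple bond between C1 and C2. The one group that is changed stands on C2: an ethyl group in the ethyl member, a chlorine atom in the chloro member. The right-hand side of each reaction is a single molecule, a five-membered ring of N3, N9, N7, C2 and C1. This ring has two bonds that the left-hand side lacks: N3-C1 and N7-C2. The triple bond C1-C2 is gone, and C1-C2 is now a ring bond. The double bonds N3-N9 and N9-N7 of the azide are gone as well, both now ring bonds, and the two formal charges have disappeared. On the left-hand side the changed group sits on C2, one end of the triple bond. On the right-hand side it sits on C2 as a ring carbon bonded to N7, directly on an atom whose bonds change.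

Two reaction energies within 1.0 kcal/mol of each other are too close to call; otherwise the more negative one is named as the lower; either member's reaction energy is a difference between the separate, relaxed molecules of the two sides: right-hand side less left-hand side; reactants and products keep their gas-phase structures, and the solvent model is applied to these in a single-point calculation; neither the kind of energy nor the level changes: each number is an electronic reaction energy at B3LYP-D3(BJ)/def2-SVP.

The reaction energies in the gas phase are -66.8 kcal/mol (the ethyl member) and -71.4 kcal/mol (the chloro member); the chloro member's reaction energy is the lower of the two, by 4.6 kcal/mol.

The ethyl member's reaction energy in a conductor-like polarizable continuum model of toluene amounts to -67.4 kcal/mol, the chloro member's to -72.6 kcal/mol, so that the chloro member lies 5.2 kcal/mol lower.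

The chloro member's reaction energy less the ethyl member's equals the energy of an exchange on paper, in which the chloro member's reaction runs forwards and the ethyl member's backwards.

From the gas phase to the conductor-like model of toluene, -0.6 kcal/mol is the shift of the ethyl member's reaction energy and -1.2 kcal/mol that of the chloro member's; that takes the difference from -4.6 kcal/mol to -5.2 kcal/mol: a change of 0.6 kcal/mol.

Within the class (420 counted pairs from 327 reactions), this change of medium shifts a reaction energy by 0.6 kcal/mol and the difference within a pair by 0.2 kcal/mol, median sizes; in eight pairs out of ten the difference changes by at most 0.6 kcal/mol; of 264 pairs with a lower member in the gas phase, that member is still the lower in the conductor-like model of toluene in 237, the other one in none, and the call is too close in 27; this pair was itself counted.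

If a further pair from the class is to be judged, the difference in the conductor-like model of toluene can be put equal to the one in the gas phase, a rule that is off by 0.6 kcal/mol or less eight times out of ten; in 237 of the 264 ranked pairs the lower member stays the same; the 0.2 kcal/mol of a difference compares with 0.6 kcal/mol for a reaction energy on its own: at least double; whether the continuum model is right in itself, these counts do not say.

The rule, applied to this pair, misses by 0.6 kcal/mol, within the 0.6 kcal/mol allowed; in the gas phase as in the conductor-like model of toluene, the lower reaction energy belongs to the chloro member.

How often such an estimate holds was counted on some computed cases of the class; for further cases it may hold less often.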